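What stands on or next to the reacting atoms? You can read that straight off the reaction as drawn: `CC[CH:6]=[C:2]=O.Fc1cc(F)cc([CH:4]=[O:9])c1>>CC[C@@H:6]1[C:2](=O)[O:9][C@@H:4]1c1cc(F)cc(F)c1`. As drawn, from left to right, this step is a [2+2] cycloaddition of a ketene with a carbonyl compound to a beta-lactone.

Start with the ketene, `CC[CH:6]=[C:2]=O`. C2 is its central carbon, with one double bond to C6 and another to an oxygen atom that carries no label. C6 bears one hydrogen and an ethyl group. Now turn to the aldehyde, `Fc1cc(F)cc([CH:4]=[O:9])c1`. C4 bears one hydrogen and a benzene ring, and it has a double bond to O9. That benzene ring carries two fluorine atoms, each meta to the position joined to C4, and neither fluorine stands on a reacting atom.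

Which bonds change? Two bonds form, and each joins one molecule to the other. C6-C4 forms, linking the carbon with the ethyl group to the carbon with the benzene ring. C2-O9 forms, linking the central carbon of the ketene to the aldehyde oxygen. Inside the ketene, C6-C2 drops to a single bond. Inside the aldehyde, C4-O9 drops to a single bond.

And what is new in the product, `CC[C@@H:6]1[C:2](=O)[O:9][C@@H:4]1c1cc(F)cc(F)c1`? It has a four-membered ring made of C2, C6, C4 and O9. C2 now bears O9 as well as its double-bonded oxygen, and C6 and C4 are each drawn with a defined configuration.

In this class two molecules meet at the saddle point; level, geometries and harmonic frequencies: B3LYP-D3(BJ)/def2-SVP, gas phase; both barriers count from the separated molecules. The energy that vibrations keep at absolute zero, the zero-point energy, differs between starting point and saddle point: that difference is added. A correction of +1.1 kcal/mol leads from 19.0 kcal/mol in electronic energy to 20.1 kcal/mol with zero-point energy. In the 380 reactions counted for this class the median correction is +1.6 kcal/mol, four in five from +1.2 kcal/mol to +1.9 kcal/mol. Adding 1.6 kcal/mol to the electronic barrier of each of these reactions gave the one with zero-point energy to within 0.4 kcal/mol in at least four cases in five: the margin to keep. This reaction's own sum, 20.6 kcal/mol, misses the computed 20.1 kcal/mol by 0.5 kcal/mol: outside the margin.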